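Bonds to make, bonds to unmake: you name them by their labels, so start from the reaction with its atoms labelled, `CCc1cccc([C:1]#[N+:5][S-:3])c1.Br[C:4]#[CH:2]>>CCc1cccc(-[c:1]2[n:5][s:3][cH:2][c:4]2Br)c1`. Two bonds form, C1-C4 and S3-C2. And what breaks? Nothing breaks as drawn: C1-N5 and C4-C2 are the two bonds that change their order, and both remain as ring bonds in the product.

Now read the partners one at a time. On the left stands `CCc1cccc([C:1]#[N+:5][S-:3])c1`. Its reacting chain runs from C1 through N5 to S3. C1 is joined to N5 by a triple bond, and S3 is attached to N5 by a single bond. N5 carries a formal positive charge and S3 a formal negative one. C1 is also bonded to a benzene ring, and that ring bears an ethyl group in the meta position. The second partner is `[CH:2]#[C:4]Br`. Its C4 and C2 are joined by a triple bond, C4 bears the bromine and C2 bears the hydrogen.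

Where are the reacting ends? C1 and S3 are the two ends of the chain, with N5 between them. C4 and C2 are the two ends of the triple bond. Which end goes to which? Read it off the product, `CCc1cccc(-[c:1]2[n:5][s:3][cH:2][c:4]2Br)c1`. C1 is bonded to C4, the carbon with the bromine, and S3 is bonded to C2, the carbon with the hydrogen. The product as drawn has a five-membered ring of one nitrogen, one sulfur and three carbons. Walk round it and you pass C1, N5, S3, C2 and C4, then come back to C1. The formal charges of the left-hand partner are gone, since the product as drawn carries none.

That is the whole change in the structures. How high is the barrier on the way to that ring?

Energies are electronic, at B3LYP-D3(BJ)/def2-SVP; the barrier is counted from the complex of the two partners; each number in a solvent rests on single points at the gas-phase geometries and is set against the gas phase; 0.5 kcal/mol or less counts as about the same. The calculation gives this step a barrier of 15.0 kcal/mol in the gas phase. The aryl group stays on C1 and the bromine stays on C4 in the product as drawn. The conductor-like model raises the barrier by 0.9 kcal/mol in acetonitrile and raises it by 0.4 kcal/mol in toluene: the second counts as about the same as in the gas phase. C2 keeps its hydrogen in the product as drawn. SMD raises the barrier by 0.4 kcal/mol in acetonitrile and raises it by 0.3 kcal/mol in toluene: both count as about the same as in the gas phase. Which of the two continuum models is used, the conductor-like one or SMD, moves the barrier by no more than 0.5 kcal/mol for either solvent. Charges are IAO charges. The labelled atoms are C1, N5 and S3 of the chain and C4 and C2 of the triple bond, and at them C1-C4 and S3-C2 form while C1-N5 and C4-C2 change their order. The labelled atoms bear about as much charge, whatever its sign, at the transition state as at the reactant end of the path. Take 100 steps computed alike whose labelled atoms bear about as much charge, signs aside, at the transition state: acetonitrile in the conductor-like model lowers the barrier in 46 of them, leaves it about the same in 36 and raises it in 18; this step is among the 18 with the higher barrier; in SMD acetonitrile leaves this step's barrier about the same.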